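The groups on the reacting atoms can be read directly from `COC(=O)[N:8]=[N+:7]=[N-:9].CC(=O)[C:3](C)=[CH2:1]>>COC(=O)[N:8]1[N:7]=[N:9][CH2:1][C@@:3]1(C)C(C)=O`. In the azide, N8 bears the ester group and N9 is the bare terminal nitrogen, with N7 between them. In the alkene, C3 bears a methyl group and an acetyl group, while C1 is an unsubstituted methylene end. As drawn, from left to right, this step is a 1,3-dipolar cycloaddition of an azide to an alkene. N8-C3 and N9-C1 are the two new bonds, and they close a five-membered ring in which C3 is a quaternary carbon. The saddle point is s-cis: the non-reacting carbonyl group on C3 has its oxygen on the same side of its bond to C3 as the double bond C3-C1.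

The forecaster reasoned that both partners were electron-poor. It expected only a moderate orbital match between them. The forecaster judged the quaternary center at C3 to be costly to build. Both effects should make the barrier harder to cross. For the overall energy, the forecaster reasoned that trading two pi bonds for two new sigma bonds would be strongly favourable. It expected the lost conjugation of the acetyl group and the quaternary carbon C3 to trim that gain. It expected the closing of the ring to trim the gain as well. The forecaster concluded that the step should be clearly exothermic.

In what comes next, unless something else is named, barriers are counted from the separated molecules and given in electronic energy, in the gas phase, at ωB97M-V/def2-TZVP//B3LYP-D3(BJ)/def2-SVP. The calculation arrives at a barrier that comes to 19.7 kcal/mol above the separated molecules, in electronic energy at ωB97M-V/def2-TZVP//B3LYP-D3(BJ)/def2-SVP in the gas phase. The blind forecast of 24.0 kcal/mol for the barrier in electronic energy above the separated molecules at ωB97M-V/def2-TZVP//B3LYP-D3(BJ)/def2-SVP in the gas phase came out 4.3 kcal/mol too high.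

A second zero lies in the complex that the two partners form. From there the climb comes out as a barrier that comes to 23.7 kcal/mol above the complex of the two partners, in electronic energy at ωB97M-V/def2-TZVP//B3LYP-D3(BJ)/def2-SVP in the gas phase. The distance between the two zeros can be stated on the geometry's own level as well: counted from the complex of the two partners the barrier in electronic energy at B3LYP-D3(BJ)/def2-SVP in the gas phase is 6.9 kcal/mol higher than counted from the separated molecules. The depth of the complex is no sharp number here: in a double-zeta basis close partners borrow each other's basis functions, and that lowers both the complex and the transition state by a few kcal/mol against the separated molecules.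

The same structures also go through other methods. Level after level on the same structures (the saddle point and the minima on both sides, from B3LYP-D3(BJ)/def2-SVP), the barrier in electronic energy above the separated molecules in the gas phase reads 11.4 kcal/mol at B3LYP-D3(BJ)/def2-SVP, 11.5 kcal/mol at PBE0-D3(BJ)/def2-SVP, 21.5 kcal/mol at ωB97X-D/def2-TZVP and 19.7 kcal/mol at ωB97M-V/def2-TZVP. With B3LYP-D3(BJ)/def2-SVP as the reference, PBE0-D3(BJ)/def2-SVP//B3LYP-D3(BJ)/def2-SVP moves the barrier, counted from the separated molecules, by no more than 0.1 kcal/mol, in electronic energy in the gas phase: the two values count as about the same. Beside this, with B3LYP-D3(BJ)/def2-SVP as the reference, ωB97X-D/def2-TZVP//B3LYP-D3(BJ)/def2-SVP gives a barrier, counted from the separated molecules, that is 10.1 kcal/mol higher, in electronic energy in the gas phase.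

Where does the step lead? The path shows a reaction energy that comes to -20.1 kcal/mol between the minima at the two ends of the path, in electronic energy at B3LYP-D3(BJ)/def2-SVP in the gas phase. The path also has a reaction energy that comes to -25.1 kcal/mol between the minima at the two ends of the path, in electronic energy at ωB97M-V/def2-TZVP//B3LYP-D3(BJ)/def2-SVP in the gas phase. The molecules show a reaction energy that comes to -30.3 kcal/mol between the separate, relaxed molecules of the two sides, in electronic energy at ωB97M-V/def2-TZVP//B3LYP-D3(BJ)/def2-SVP in the gas phase. The blind forecast of -24.0 kcal/mol for the reaction energy in electronic energy between the separate, relaxed molecules of the two sides at ωB97M-V/def2-TZVP//B3LYP-D3(BJ)/def2-SVP in the gas phase came out 6.3 kcal/mol too high.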